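Groups first, read off the drawing: `C/[C:5]([CH3:1])=[CH:9]/[CH:6]=[N:2]/Cc1ccccc1>>C[C:5](=[CH2:1])/[CH:9]=[CH:6]\[NH:2]Cc1ccccc1`. C5 carries two methyl groups, and one of them is C1, the carbon that holds H1. Across the C5-C9 double bond, C1 stands cis to C6 and the other methyl group trans to it. C9 and C6 each carry one hydrogen and no other substituent. N2 carries a benzyl group, trans to C9 across the C6-N2 double bond, and no hydrogen. The starting molecule is a neutral open-chain imine: N2, C6, C9 and C5 make a chain of alternating double and single bonds, with C1 on its carbon end. In this step H1 moves from carbon to nitrogen: H1-C1 breaks and H1-N2 forms. Along the chain the bonds swap: C1-C5 rises to a double bond, C5-C9 drops to a single bond, C9-C6 rises to a double bond and C6-N2 drops to a single bond. New in the product: N2 now bears the former H1 beside its benzyl group, C1 is a methylene end, and C5 and N2 stand cis on the new double bond.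

The numbers of 38 reactions of our own computing, each, as drawn, a [1,5] sigmatropic shift of hydrogen from a methyl group, cis to the imine carbon and facing the lone pair of nitrogen, to the nitrogen of a 1-azadiene, giving a dienamine, stand together on a card (a summary in numbers, counted over reactions of one class) of this reaction's class; all of them start from an aldimine of 3-methylbut-2-enal with a carbon group on nitrogen or an N-methyl aldimine of a 2-substituted 3-methylbut-2-enal. Electronic energies throughout, at ωB97M-V/def2-TZVP//B3LYP-D3(BJ)/def2-SVP in the gas phase; barriers are measured from the minimum at the reactant end of the path. Eight of ten barriers of the card lie between 28.1 kcal/mol and 29.5 kcal/mol; the median is 28.9 kcal/mol. Tried on its own members, each left out in turn, the median of the others misses the calculated barrier by 0.5 kcal/mol on the mean; 100% of these estimates lie within two kcal/mol. For this reaction the estimate, the median of the other members, is 29.0 kcal/mol. Computed, this reaction's barrier comes to 28.9 kcal/mol. Among the card's barriers this one lies inside the span that holds eight of ten. The estimate missed by 0.1 kcal/mol, too high; that is smaller than the card's mean error of 0.5 kcal/mol. At the saddle point, for H1-N2 the card's middle eight tenths run from 1.31 Å to 1.33 Å, the card's estimate is 1.32 Å, the calculated length 1.32 Å; for H1-C1 the card's middle eight tenths run from 1.39 Å to 1.41 Å, the card's estimate is 1.40 Å, the calculated length 1.39 Å.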